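`O=[C:7]=[CH:4]Br.Fc1cc(F)cc([CH:5]=[O:6])c1`

Step notes, for later me. Start with what hangs on the reacting atoms: a bromine on C4 of the ketene `O=[C:7]=[CH:4]Br`, and a phenyl ring with two fluorine atoms, each meta to C5, on the aldehyde carbon C5 of `Fc1cc(F)cc([CH:5]=[O:6])c1`. The whole reaction as drawn: `O=[C:7]=[CH:4]Br.Fc1cc(F)cc([CH:5]=[O:6])c1>>O=[C:7]1[C@@H:4](Br)[C@@H:5](c2cc(F)cc(F)c2)[O:6]1`. As drawn, from left to right, this step is a [2+2] cycloaddition of a ketene with a carbonyl compound to a beta-lactone.

The left side has two separate molecules. The ketene is a two-carbon chain capped by an oxygen at C7, with C4-C7 drawn as a double bond. The other partner is an aromatic aldehyde, with C5-O6 drawn as a double bond. The right side has one molecule, the beta-lactone `O=[C:7]1[C@@H:4](Br)[C@@H:5](c2cc(F)cc(F)c2)[O:6]1`. Two bonds form: the new bond C4-C5 links the ketene's bromine-bearing carbon to the aldehyde carbon, and the new bond C7-O6 links the ketene's central carbon to the aldehyde oxygen. What goes is the second link of each of those double bonds: C4-C7 drops to a single bond, and C5-O6 drops to a single bond. The ring in the lactone core has four atoms, three carbons and one oxygen. C4 and C5 are stereocentres in the product, each drawn with a defined configuration; neither atom is a stereocentre in the reactants.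

Throughout this class two molecules become one; each reaction energy is the difference between the separate, relaxed molecules of the two sides: what the product side has, less what the reactant side has; the level is B3LYP-D3(BJ)/def2-SVP in the gas phase, for geometries and harmonic frequencies too. This step's reaction energy: -31.6 kcal/mol in electronic energy, -27.5 kcal/mol with zero-point energy; the correction is +4.1 kcal/mol. The correction is a change in zero-point energy, the energy that every vibration keeps even at absolute zero: one molecule made from two has more vibrations than the two had together. Across all classes, over 22,029 computed steps in which two molecules become one (none larger than 28 non-hydrogen atoms), the middle one of the corrections is +4.5 kcal/mol; four in five stay between +3.4 kcal/mol and +5.6 kcal/mol; where no class is known, add 4.5 kcal/mol to the electronic reaction energy and keep a margin of 1.1 kcal/mol. That margin comes from the classes counted, most of them cycloadditions, and holds less often outside them. Counting this class alone, 383 steps give a median correction of +4.8 kcal/mol, four in five between +4.2 kcal/mol and +5.2 kcal/mol; the step told here stands under that range. The class's rule gives a further step's reaction energy with zero-point energy as its electronic reaction energy plus 4.8 kcal/mol, give or take 0.6 kcal/mol (how far that range reaches from its median); the two margins come from how far the corrections scatter; the error of the level itself is in neither. The coarser rule, worked on this step, gives -27.1 kcal/mol where the calculation has -27.5 kcal/mol: 0.4 kcal/mol apart, inside the coarser rule's margin of 1.1 kcal/mol. By the class's rule the estimate is -31.6 kcal/mol plus 4.8 kcal/mol, or -26.8 kcal/mol: a gap of 0.7 kcal/mol to the computed -27.5 kcal/mol, outside that rule's margin of 0.6 kcal/mol; here the coarser rule comes nearer.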